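`C1CC1[C:6](C1CC1)=[S+:7][O-:4].C[C:8]#[C:9]Br`

Notes to self: one saddle point, several numbers. Two bonds have to be made, C6-C9 and O4-C8, in `C1CC1[C:6](C1CC1)=[S+:7][O-:4].C[C:8]#[C:9]Br>>C[C:8]1=[C:9](Br)[C:6](C2CC2)(C2CC2)[S:7][O:4]1`. As drawn, from left to right, this step is a 1,3-dipolar cycloaddition of a sulfine (a thiocarbonyl oxide) to an alkyne.

Reading the left side: C6 carries two three-membered carbon rings and a double bond to S7. S7 carries the formal plus charge and is joined to O4, which carries the formal minus charge. In the alkyne, C8 bears the methyl group and C9 bears the bromine. So O4 goes to the methyl-bearing carbon and C6 goes to the bromine-bearing carbon. The new ring holds five atoms: C6, S7, O4, C8 and C9. C6-S7 drops to a single bond. C9-C8 is drawn triple on the left and double on the right.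

Questions for this step: how high is the saddle point between these two ends? Counted from where? And how far does the figure move when the same structures go to another level?

The convention for these notes: what follows is electronic energy at ωB97M-V/def2-TZVP on geometries from B3LYP-D3(BJ)/def2-SVP in the gas phase wherever nothing else is named, with each barrier counted from the separated molecules. For this step the calculation finds a 22.6 kcal/mol barrier in electronic energy above the separated molecules at ωB97M-V/def2-TZVP//B3LYP-D3(BJ)/def2-SVP in the gas phase.

That count starts from the separated molecules. The two partners also form a complex, and that offers a second starting point. How high is the saddle point above it? The climb from there comes out as a 28.8 kcal/mol barrier in electronic energy above the complex of the two partners at ωB97M-V/def2-TZVP//B3LYP-D3(BJ)/def2-SVP in the gas phase. Setting the two zeros side by side, counted from the complex of the two partners the barrier in electronic energy at B3LYP-D3(BJ)/def2-SVP in the gas phase is 9.5 kcal/mol higher than counted from the separated molecules. One caution: in a basis of this size each partner borrows the other's basis functions once the two are close, which lowers the complex and the transition state by a few kcal/mol against the separated molecules (basis-set superposition).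

Now the level of theory. What does the same saddle point give at other levels? Keeping the structures of the saddle point and of the minima on both sides as B3LYP-D3(BJ)/def2-SVP gave them, the barrier in electronic energy above the separated molecules in the gas phase is 13.2 kcal/mol at B3LYP-D3(BJ)/def2-SVP, 24.2 kcal/mol at M06-2X/def2-TZVP, 13.9 kcal/mol at PBE0-D3(BJ)/def2-SVP and 22.6 kcal/mol at ωB97M-V/def2-TZVP.

Next, the shifts against the level of the geometries, one at a time. Set against B3LYP-D3(BJ)/def2-SVP, M06-2X/def2-TZVP//B3LYP-D3(BJ)/def2-SVP raises the barrier, counted from the separated molecules, by 11.0 kcal/mol, both in electronic energy in the gas phase. Set against B3LYP-D3(BJ)/def2-SVP, PBE0-D3(BJ)/def2-SVP//B3LYP-D3(BJ)/def2-SVP moves the barrier, counted from the separated molecules, by 0.6 kcal/mol, which counts as about the same, both in electronic energy in the gas phase.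

Where does the step lead? The path ends at the five-membered ring on the right of the drawing. The step has a reaction energy in electronic energy between the minima at the two ends of the path at ωB97M-V/def2-TZVP//B3LYP-D3(BJ)/def2-SVP in the gas phase that comes to -48.4 kcal/mol. The step also shows a reaction energy in electronic energy between the minima at the two ends of the path at B3LYP-D3(BJ)/def2-SVP in the gas phase that comes to -54.2 kcal/mol.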